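`[C@H]1(C(=C(C)N=C(C)/[C:4]1=C(/O)OCC)C(=O)OCC)[c:6]1c(C)o[n:9][c:5]1-[c:3]1[cH:8]ccc[c:7]1[O:1]C`

A: The bond C5-C3 is the part that moves, in this molecule: `[C@H]1(C(=C(C)N=C(C)/[C:4]1=C(/O)OCC)C(=O)OCC)[c:6]1c(C)o[n:9][c:5]1-[c:3]1[cH:8]ccc[c:7]1[O:1]C`
B: What does that bond join?
A: C3 belongs to a benzene ring and C5 to an isoxazole ring. In the isoxazole, N9 is bonded to the ring oxygen, and the carbon on that oxygen's other side carries a methyl group.
B: And the rest of the drawing?
A: C6 is bonded to the ring carbon of a six-membered ring holding one nitrogen. That carbon also carries a hydrogen and stands next to C4. Both carbons flanking the ring nitrogen carry methyl groups. An ethyl ester sits on the ring carbon at the far side of the hydrogen-bearing atom, and C4 is double-bonded to an outside carbon carrying a hydroxy and an ethoxy group.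
B: Start and end are drawn alike, and no bond forms or breaks. What happens here is a turn around the bond linking two aromatic rings, through the flat form.
A: Around C5-C3, C7 bears a methoxy group, C8 bears a hydrogen, C6 bears a branched alkyl carbon and N9 is bare. The methoxy oxygen is labelled O1, and the hydrogen on C8 is named H8.
B: Which atoms meet during the passage?
A: In the flat form C6 lines up with C8, and N9 with C7.
B: Where do the numbers come from?
A: The origin of both energies and geometries is OrbMol v2 (a neural network potential).
B: How do the rings stand along the path?
A: The angle between the two ring planes is about 85° before the turn, 4° at the saddle and about 85° after the turn. At the transition state the torsion C6-C5-C3-C7 comes to -176°.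
B: Does the framework around the bond change?
A: C5-C3 is 1.48 Å at all three points. The angle C6-C5-C3 goes from 126° before the turn to 130° at the saddle and to 127° after the turn.
B: How near do the passing atoms come?
A: Where C6 passes C8, the nearest approach is C4···H8 at 2.35 Å. Where N9 passes C7, the nearest approach is N9···O1 at 2.59 Å.
B: What does the turn cost?
A: Gas-phase electronic energy is meant, counted from the starting minimum. The turn costs an 11.1 kcal/mol barrier. The path started from one starting conformer.
B: What stands behind those energies?
A: The potential imitates ωB97M-V/def2-TZVPD.
B: Which end lies lower?
A: The end minus the start is 0.0 kcal/mol, too little to call one the lower.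
B: And the other passage?
A: The passage with C6 facing C7 was not computed.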